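`N[C:4](=[CH2:7])/[C:5](O)=[CH:1]\O`

Which bonds have to be made and broken among C1, C4, C5 and C7 in `N[C:4](=[CH2:7])/[C:5](O)=[CH:1]\O>>N[C:4]1=[C:5](O)[C@@H:1](O)[CH2:7]1`, and what barrier does this step carry? This step is classed by the bonds that change in it: a carbon-carbon bond forms, a carbon-carbon single bond becomes a double bond and two carbon-carbon double bonds become single bonds; the other members are steps that start from one molecule, taken from a public data set and computed anew, that share this pattern. For the class it counts which bonds change and which of them share an atom, nothing else in the molecule; no member has more than 10 non-hydrogen atoms. C1-C7 is the one bond to be made, and the drawing has none to break outright. C5-C1 drops to a single bond, C4-C7 drops to a single bond, and C5-C4 rises to a double bond. The reactant is an open-chain conjugated diene whose four carbons run C7, C4, C5, C1, with C4-C7 and C5-C1 as its double bonds and C5-C4 as the single bond between them. C7 is a methylene end with two hydrogens. C4 bears the amino group and C5 bears a hydroxyl group. C1, at the other end of the chain, bears a second hydroxyl group and one hydrogen. The product is a cyclobutene: the new bond C1-C7 closes a ring of four carbons, whose double bond joins the amino-bearing C4 to the hydroxyl-bearing C5. C1 is now a saturated stereocentre with its hydroxyl group and hydrogen, and C7 is a ring methylene. Barriers from the minimum at the reactant end of the path, in electronic energy, in the gas phase, on geometries optimised at B3LYP-D3(BJ)/def2-SVP. Between B3LYP/def2-SVP and B3LYP-D3(BJ)/def2-SVP this step's barrier moves by +0.1 kcal/mol: from 46.5 kcal/mol to 46.6 kcal/mol. Its class, 388 steps computed alike, has a median of -0.5 kcal/mol for that change, with eight of ten from -1.2 kcal/mol to +0.1 kcal/mol: this step lies at the upper edge of that span. The class's median move is small, -0.5 kcal/mol, so it is the allowance that counts; what carries over to a next step computed alike is the barrier at B3LYP/def2-SVP plus the class's median, with an allowance of 0.7 kcal/mol, as an estimate of the barrier at B3LYP-D3(BJ)/def2-SVP: it held in eight of ten or more of these steps. Taken as it is, this step's barrier at B3LYP/def2-SVP misses the one at B3LYP-D3(BJ)/def2-SVP by 0.1 kcal/mol; with the median added the sum reads 46.0 kcal/mol and misses by 0.6 kcal/mol: within the allowance; here the barrier at B3LYP/def2-SVP taken as it is lies nearer than the sum. This step is itself among the 388 steps counted.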